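`Fc1ccc([N:2]=[N+:6]=[N-:9])cc1.C1CC1[C:1]#[CH:3]>>Fc1ccc(-[n:2]2[n:6][n:9][cH:3][c:1]2C2CC2)cc1`

`Fc1ccc([N:2]=[N+:6]=[N-:9])cc1.C[C:1]#[CH:3]>>C[c:1]1[n:2](-c2ccc(F)cc2)[n:6][n:9][cH:3]1`

One class holds both reactions shown: taken from left to right as drawn, either one is a 1,3-dipolar cycloaddition of an azide to an alkyne.

One group is the single change between the two reactions: the cyclopropyl member has a cyclopropyl ring where the methyl member has a methyl group. On the left-hand side of each reaction stand two molecules. One is the same aryl azide in both members: a benzene ring with fluorine para to the azide, joined through N2 to the nitrogen chain N2, N6, N9, with a positive formal charge on N6 and a negative one on N9. The other is a terminal alkyne, with C1 triple-bonded to C3 and a hydrogen on C3. On the right-hand side stands one molecule, a triazole whose five-membered ring runs N2, N6, N9, C3, C1 and back to N2. Two new bonds close that ring: N2-C1 forms, and N9-C3 forms. No atom leaves either molecule. The triple bond C1-C3 of the left-hand side is a ring bond on the right-hand side. N2-N6 and N6-N9, drawn double on the left-hand side, are ring bonds there too, and both formal charges are gone. The varied group is bonded to C1 on both sides: on the left-hand side to the inner carbon of the alkyne, on the right-hand side to the ring carbon between N2 and C3. It sits directly on an atom whose bonds change.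

Neither the kind of energy nor the medium changes: each number is an electronic reaction energy in the gas phase; the structures of reactants and products were optimised once, at B3LYP-D3(BJ)/def2-SVP, and both levels use them; either member's reaction energy is a difference between the separate, relaxed molecules of the two sides: right-hand side less left-hand side; lower means more negative or less positive, and a lower member is named only where the two differ by more than 1.0 kcal/mol. The reaction energies at B3LYP/def2-SVP are -63.4 kcal/mol (the cyclopropyl member) and -63.4 kcal/mol (the methyl member), one and the same value to the tenth: no lower member is named. At B3LYP-D3(BJ)/def2-SVP, -70.8 kcal/mol is computed as the reaction energy of the cyclopropyl member, -69.7 kcal/mol as that of the methyl member; the two differ by 1.1 kcal/mol, with the cyclopropyl member the lower. The methyl member's reaction energy less the cyclopropyl member's equals the energy of an exchange on paper, in which the methyl member's reaction runs forwards and the cyclopropyl member's backwards. The cyclopropyl member's reaction energy shifts by -7.4 kcal/mol between B3LYP/def2-SVP and B3LYP-D3(BJ)/def2-SVP; the methyl member's shifts by -6.3 kcal/mol; the difference between the two changes by 1.1 kcal/mol, from 0.0 kcal/mol to +1.1 kcal/mol. The count for this class covers 697 pairs built from 504 reactions: a pair's difference changes by a median of 0.5 kcal/mol, against 6.4 kcal/mol for a reaction energy alone, both as sizes; in eight pairs out of ten the change is 1.0 kcal/mol or less; a lower member can be named at B3LYP/def2-SVP in 446 pairs: at B3LYP-D3(BJ)/def2-SVP the same member is lower in 388, the other in 4, and the call is too close in 54; the pairs counted for the class include this pair. If a pair is a new one of this class, take the difference as it stands at B3LYP/def2-SVP and use that value at B3LYP-D3(BJ)/def2-SVP: eight pairs out of ten stay within 1.0 kcal/mol; the lower member stays the lower in 388 of 446 pairs that can be ranked; for a single reaction energy the median shift is 6.4 kcal/mol: at least twice a difference's 0.5 kcal/mol; agreement between the two settings is counted; the accuracy of either level is a separate matter. In this pair the difference changes by 1.1 kcal/mol, outside the rule's 1.0 kcal/mol; at B3LYP/def2-SVP no lower member can be named, while at B3LYP-D3(BJ)/def2-SVP the cyclopropyl member lies lower.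

How often such an estimate holds was counted on some computed cases of the class; for further cases it may hold less often.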